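`CCC[C@@H:4]1[CH2:9][CH2:1][C:3]1=O`

A propyl chain stands on C4, and it is the one substituent on the ring. C4 also carries one hydrogen and is a stereocentre as drawn in `CCC[C@@H:4]1[CH2:9][CH2:1][C:3]1=O`. Its ring neighbours are the carbonyl carbon C3 and the methylene carbon C9. C3 holds the ketone oxygen and bears no hydrogen. The other ring neighbour of C3 is C1, a second methylene carbon, and C1 is bonded to C9, which closes the ring. The carbonyl carbon therefore has one substituted and one unsubstituted neighbour in the ring. The reactant `CCC[C@@H]1CCC1=O` is a cyclic ketone with four carbon atoms in its ring and a chain of three carbons on one of them.

In this step the one molecule comes apart into two. C1-C9 breaks and C4-C3 breaks; these two ring bonds share no atom, and no ring remains. C1-C3 rises to a double bond, and C9-C4 rises to a double bond. One fragment holds C3, C1 and the oxygen. It is ketene, `O=[C:3]=[CH2:1]`, in which C3 keeps its oxygen and C1 keeps its two hydrogens. This fragment carries no substituent. The other fragment holds C4 and C9 and is the alkene `CCC[CH:4]=[CH2:9]`, with C9 as its methylene end. The propyl chain stays on C4 and ends up in the alkene, which has five carbon atoms. C4 keeps its one hydrogen and is no longer a stereocentre in the alkene. All seven carbon atoms of the reactant reappear in the two products `C=CCCC` and `C=C=O`.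

A card of this reaction's class is counted over 32 reactions that we have computed ourselves, each with a path that joins its two ends; each is, as drawn, a [2+2] cycloreversion of a cyclobutanone to a ketene and an alkene; all of them start from a 2-substituted cyclobutanone or a 3-substituted cyclobutanone. At ωB97M-V/def2-TZVP//B3LYP-D3(BJ)/def2-SVP in the gas phase, all energies are electronic; a barrier counts from the minimum at the reactant end of the path. The card's barriers have a median of 55.2 kcal/mol; eight of ten lie between 49.3 kcal/mol and 58.6 kcal/mol. Tried on its own members, each left out in turn, the median of the others misses the calculated barrier by 3.6 kcal/mol on the mean; 41% of these estimates lie within two kcal/mol. For this reaction the estimate, the median of the other members, is 55.1 kcal/mol. The calculation gives a barrier of 56.9 kcal/mol. Against the card's middle eight tenths this barrier lies inside the span. The estimate missed by 1.8 kcal/mol, too low; that is smaller than the card's mean error of 3.6 kcal/mol. At the saddle point, C1-C9: between 2.46 Å and 2.65 Å in eight of ten of the card's reactions, 2.58 Å by the card's estimate, 2.46 Å in the calculation; C4-C3: between 1.68 Å and 1.81 Å in eight of ten of the card's reactions, 1.73 Å by the card's estimate, 1.76 Å in the calculation. By how far its bonds have changed, this is a central transition state.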